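How does the step `COC(=O)[N-:4][N+:9](C)=[CH2:1].C1CC1[C:3]#[CH:8]>>COC(=O)[N:4]1[N:9](C)[CH2:1][CH:8]=[C:3]1C1CC1` run, bond by bond, from its reactant end to its product end?

The answer starts at the reactant end, where the two partners stand as separate molecules, `COC(=O)[N-:4][N+:9](C)=[CH2:1]` and `C1CC1[C:3]#[CH:8]`. In the azomethine imine, C1 is a methylene carbon doubly bonded to N9; N9 carries a methyl group and the formal positive charge; and N4, bonded to N9, carries the formal negative charge and the methoxycarbonyl group. In the alkyne, C3 carries the cyclopropyl ring and is triply bonded to C8, the terminal carbon with its one hydrogen. As drawn, from left to right, this step is a 1,3-dipolar cycloaddition of an azomethine imine to an alkyne.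

The drawn product is `COC(=O)[N:4]1[C:3](C2CC2)=[CH:8][CH2:1][N:9]1C`, with a five-membered ring that holds two adjacent nitrogen atoms and one carbon-carbon double bond. Reading the two sides against each other, two bonds form: C1-C8 and N4-C3. In the drawn product, C1-N9 is a single bond and C8-C3 is a double bond. The formal charges on N4 and N9 are gone from the drawn product. The cyclopropyl-bearing carbon C3 ends up bonded to N4, and the hydrogen-bearing carbon C8 to C1. The methyl group on N9, the methoxycarbonyl group on N4 and the cyclopropyl ring on C3 all stay where they are drawn. The bond between the two nitrogen atoms is present on both sides.

Now the path itself. The setting, unless another is named: electronic energy, B3LYP-D3(BJ)/def2-SVP, the gas phase, with a barrier measured from the complex of the two partners. By bond order is meant the Wiberg bond order in the IAO basis, by charge the IAO charge. The atoms to watch are C1 and C8, the pair that closes one new bond, and N4 and C3, the pair that closes the other. Once 2% of the stretch of the path in which the bonds change lies behind, the electronic energy at B3LYP-D3(BJ)/def2-SVP in the gas phase has come to 4.4 kcal/mol above the complex of the two partners; C1-C8 measures 2.67 Å (bond order 0.07), N4-C3 measures 2.68 Å (0.05).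

Where does the transition state lie on this path? 32% of the stretch of the path in which the bonds change lies before the transition state. In the calculation, that saddle point stands at a barrier of 9.4 kcal/mol above the complex of the two partners, in electronic energy at B3LYP-D3(BJ)/def2-SVP in the gas phase. The same saddle point also comes out at a barrier of 13.3 kcal/mol above the complex of the two partners, in electronic energy at ωB97M-V/def2-TZVP//B3LYP-D3(BJ)/def2-SVP in the gas phase.

How far have the two forming bonds come at the transition state? At the transition state the two forming bonds stand, on average, at 25% of their change in bond order; under 40% counts as early and over 60% as late, so it is early; the per cent of the stretch measures something else, the place on the way.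

Do C1-C8 and N4-C3 change together or one after the other? Along the path C1-C8 changes before N4-C3. C1-C8 is half changed at 42% of the stretch of the path in which the bonds change, and N4-C3 is half changed at 63% of that stretch. The path runs in one stage.

Return now to C1, C8, N4 and C3: once 97% of the stretch of the path in which the bonds change lies behind, the electronic energy at B3LYP-D3(BJ)/def2-SVP in the gas phase has come to 41.3 kcal/mol below the complex of the two partners; C1-C8 measures 1.53 Å (bond order 0.99), N4-C3 measures 1.58 Å (0.93). At 97% of that stretch the path is not yet at its end: the energy there lies 16.4 kcal/mol above the minimum at the product end of the path. The step as a whole has a -57.7 kcal/mol reaction energy between the minima at the two ends of the path, in electronic energy at B3LYP-D3(BJ)/def2-SVP in the gas phase.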